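On the board, then: `C[Si:3](C)(C)[O:5]/[CH:4]=[CH:8]\[CH:9]=[N:6]\C(F)(F)F>>C[Si:3](C)(C)[N:6](C(F)(F)F)/[CH:9]=[CH:8]\[CH:4]=[O:5]`. N6-Si3 has to form and O5-Si3 has to break. Let us read the rest from the two sides of the arrow. On the left, Si3 with its three methyl groups is bonded to O5, and O5 is bonded to C4. From C4 the chain runs through C8 and C9 to N6, which carries the trifluoromethyl group. That group stays on N6 on both sides. Along the chain, C9-C8 rises to a double bond and C4-O5 rises to a double bond. N6-C9 drops to a single bond, and C8-C4 drops to a single bond. So the silyl group ends up at the far end of a five-atom stretch, O5, C4, C8, C9, N6, and the double bonds of that stretch change places.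

As drawn, from left to right, this step is a 1,5-shift of a silyl group from oxygen to nitrogen.

The saddle point and the minima on both sides are optimised at B3LYP-D3(BJ)/def2-SVP, and those structures stay with us for the whole discussion. Each further level we bring in is a single point on them. What we want to ask is plain. How high is the saddle point above the reactant? What energy separates the two sides of the arrow? And how far does each of these numbers differ from level to level?

Unless something else is named, an energy here is an electronic energy at B3LYP-D3(BJ)/def2-SVP in the gas phase, and a barrier is counted from the reactant at its lowest located minimum.

In the calculation, the silyl transfer passes over a 15.8 kcal/mol barrier in electronic energy above the reactant at its lowest located minimum at B3LYP-D3(BJ)/def2-SVP in the gas phase. For the two sides of the arrow we write down a reaction energy of 4.4 kcal/mol in electronic energy between the separate, relaxed molecules of the two sides at B3LYP-D3(BJ)/def2-SVP in the gas phase.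

Now we keep the structures and change the level. The transfer now shows a 16.5 kcal/mol barrier in electronic energy above the reactant at its lowest located minimum at M06-2X/def2-TZVP//B3LYP-D3(BJ)/def2-SVP in the gas phase. The two sides of the arrow come with a reaction energy of 5.0 kcal/mol in electronic energy between the separate, relaxed molecules of the two sides at M06-2X/def2-TZVP//B3LYP-D3(BJ)/def2-SVP in the gas phase. Let us note the shift beside it: going from B3LYP-D3(BJ)/def2-SVP to M06-2X/def2-TZVP//B3LYP-D3(BJ)/def2-SVP, in electronic energy in the gas phase, moves the barrier, counted from the reactant at its lowest located minimum, by 0.7 kcal/mol, which counts as about the same.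

One more name goes on the board, again as a single point on each structure. Here the calculation has a 17.4 kcal/mol barrier in electronic energy above the reactant at its lowest located minimum at ωB97X-D/6-311+G(d,p)//B3LYP-D3(BJ)/def2-SVP in the gas phase. Across the arrow we write a reaction energy of 3.8 kcal/mol in electronic energy between the separate, relaxed molecules of the two sides at ωB97X-D/6-311+G(d,p)//B3LYP-D3(BJ)/def2-SVP in the gas phase. The last line on the board is the shift for this level: going from B3LYP-D3(BJ)/def2-SVP to ωB97X-D/6-311+G(d,p)//B3LYP-D3(BJ)/def2-SVP, in electronic energy in the gas phase, raises the barrier, counted from the reactant at its lowest located minimum, by 1.6 kcal/mol.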